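Read the reactant `COC[CH2:6][NH:8][CH:1]=O` from its reacting atoms outward. C6 is a saturated carbon that carries H6 and is joined on one side to the methylene of a methoxymethyl group and on the other to N8. N8 bears one hydrogen of its own and is bonded to C1, the carbon of a formyl group. In the product `COC[CH-:6][NH2+:8][CH:1]=O` the drawn charges are a minus on C6 and a plus on N8.

Which bonds must change? C6-H6 breaks and N8-H6 forms. C6 and N8 are direct neighbours, so the reacting atoms C6, H6 and N8 make a ring of three atoms at the transition state.

What would one expect from the structures alone? The forecaster reasoned that the lone pair of N8 is already shared with the carbonyl group at C1, so that N8 should be a poor place for a further hydrogen. It reasoned that C6 has no acidifying group beside it, so that the negative carbon should get only slight help from the ether oxygen and the neighbouring positive nitrogen. The forecaster argued that a product with separated charges and no surrounding medium should lie high, and that the three-membered geometry should add a further cost. From such a climb it expected a transition state that looks like the product. The forecaster pictured the bond from carbon to hydrogen giving way ahead of the making of the bond from nitrogen to hydrogen. It expected one migration over one saddle, without any stop on the way.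

Two conventions are needed on the walk along the path. For the energies, energies are given in electronic energy at B3LYP-D3(BJ)/def2-SVP in the gas phase, unless something else is named, and a barrier is counted from the minimum at the reactant end of the path. For the bonds, by bond order is meant the Wiberg bond order in the IAO basis.

Where does H6 stand on the way up, between its two partners? The calculation gives a point to look at: at 29% of the stretch of the path in which the bonds change the electronic energy at B3LYP-D3(BJ)/def2-SVP in the gas phase is 77.3 kcal/mol above the minimum at the reactant end of the path, with N8-H6 at 1.32 Å (bond order 0.21), C6-H6 at 1.28 Å (0.69).

Next, look close to the product end, where the question is what remains between H6 and the carbon. There, at 97% of that stretch the energy is 96.1 kcal/mol, with N8-H6 at 1.04 Å (bond order 0.81), C6-H6 at 1.84 Å (0.05).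

Where between these points is the top? By the calculation, the transition state comes at 74% of the stretch of the path in which the bonds change. On the position: the blind forecast that the transition state would be late holds: judged by how far the bond changes have come, the transition state is late.

Does the hydrogen let go of one atom and then take hold of the other? By the calculation, C6-H6 is half changed at 47% of the stretch of the path in which the bonds change, and N8-H6 is half changed at 50% of that stretch. On the sequence: the blind forecast that C6-H6 would change before N8-H6 along the path stays open: the calculation does not settle it.

Does the path show any division? On the shape: the forecast that the path would run in one stage holds: along the path the bonds change in one stage.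

How high is the top? The calculation gives a barrier of 98.0 kcal/mol in electronic energy above the minimum at the reactant end of the path at B3LYP-D3(BJ)/def2-SVP in the gas phase. On the same geometries the second method gives a barrier of 96.9 kcal/mol in electronic energy above the minimum at the reactant end of the path at ωB97M-V/def2-TZVP//B3LYP-D3(BJ)/def2-SVP in the gas phase. On the height: the blind forecast of 68.0 kcal/mol for the barrier in electronic energy above the minimum at the reactant end of the path at B3LYP-D3(BJ)/def2-SVP in the gas phase came out 30.0 kcal/mol too low.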